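What does this five-membered sulfur ring lose, which bonds change, and how high is the barrier?

Begin with the groups on and next to the reacting atoms in the reaction as drawn: `COC(=O)O[C:9]1=[C:8](C)[CH2:5][S:6](=O)(=O)[CH2:1]1>>COC(=O)O[C:9]([C:8](C)=[CH2:5])=[CH2:1].O=[S:6]=O`. Walk round the ring and you meet C9, C8, C5, S6 and C1, and C1 closes back onto C9, which makes five ring atoms. C9 and C8 share the one double bond of the ring. On C9 stands the oxygen of a methyl carbonate group, and on C8 stands a methyl group. Each of these two carbons is joined to one methylene carbon: C8 to C5, and C9 to C1. S6 lies between the two methylene carbons and carries two oxygens, both drawn as double bonds.

Now read across the arrow. On the right, the sulfur stands apart with its two oxygens as `O=[S:6]=O`, and the carbon skeleton stands open as the diene `[CH2:5]=[C:8](C)[C:9](=[CH2:1])OC(=O)OC`. One molecule has become two. C5-S6 breaks and C1-S6 breaks, and no bond forms between atoms that were unconnected on the left. The three carbon-carbon bonds of the skeleton change their order: C5-C8 rises to a double bond, C9-C1 rises to a double bond, and C8-C9 drops to a single bond. C5 and C1 end up as methylene ends, each still with its two hydrogens, so no hydrogen moves from one atom to another. The methyl group stays on C8, the carbonate oxygen stays on C9, and nothing inside the carbonate group changes as drawn.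

That settles the structures. The next question is how high the pass is between the ring and the two products.

No structure was relaxed in a solvent: each number there rests on single points at the gas-phase geometries and is set against the gas phase; energies are electronic, at B3LYP-D3(BJ)/def2-SVP, the barrier counted from the minimum at the reactant end of the path; 0.5 kcal/mol or less counts as about the same. The path runs from the closed ring at one end to the diene and the departed sulfur unit at the other. The calculation gives this ring opening a barrier of 21.3 kcal/mol in the gas phase. In acetonitrile the conductor-like model raises the barrier by 0.8 kcal/mol and SMD raises it by 0.9 kcal/mol. In toluene the conductor-like model raises the barrier by 0.5 kcal/mol and SMD raises it by 0.6 kcal/mol: the first counts as about the same as in the gas phase. Between the two solvents in the conductor-like model the barrier differs by 0.3 kcal/mol, which counts as about the same. Charges are IAO charges. The labelled atoms are the ring atoms C1, C5, S6, C8 and C9 as drawn: C5-S6 and C1-S6 break, C5-C8 and C9-C1 rise to double bonds, and C8-C9 drops to a single bond. Signs aside, the labelled atoms bear 0.61 e less charge at the transition state than at the reactant end of the path. Of every 100 steps computed alike whose labelled atoms bear over 0.10 e less charge, signs aside, at the transition state, acetonitrile in the conductor-like model lowers the barrier in 31, leaves it about the same in 36 and raises it in 33: this step is one of the 33 with the higher barrier; in SMD acetonitrile raises this step's barrier. B3LYP-D3(BJ)/def2-SVP puts this step's gas-phase barrier too low: on the same geometries ωB97M-V/def2-TZVP gives 35.5 kcal/mol.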